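Note to self: the bonds to be made and broken here, by label, come straight from this drawing: `C[N+:6]([C-:5](Oc1ccccc1)[CH:7]=[CH2:2])=[CH2:8]>>C[N:6]1[C:5](Oc2ccccc2)=[CH:7][CH2:2][CH2:8]1`. The step drawn here, read from left to right, is a 1,5-electrocyclisation of a C-vinyl azomethine ylide. C8-C2 is the one new bond, joining two methylene ends, and the drawing shows no bond broken outright. The other changes are changes of order. C5-C7 rises to a double bond. N6-C8 drops to a single bond, and C7-C2 drops to a single bond as well. Now the reactant: an open chain with two formal charges on neighbouring atoms, plus on N6 and minus on C5. N6 carries a methyl group and is double-bonded to C8, which has two hydrogens. C5 carries the phenoxy oxygen and a vinyl group, in which C7 has one hydrogen and C2 has two. The product has no formal charges. It is a five-membered ring of N6, C5, C7, C2 and C8, with the methyl group on N6. The phenoxy oxygen sits on C5, the ring carbon between N6 and C7. Barriers are told in electronic energy, at B3LYP-D3(BJ)/def2-SVP; barriers are heights above the reactant at its lowest located minimum; the geometries are those optimised in the gas phase, and a solvent model enters by single-point energies on them. In a conductor-like polarizable continuum model of acetonitrile this step's barrier is 13.3 kcal/mol; in the SMD (solvation model based on density) continuum model of acetonitrile it is 12.9 kcal/mol; that makes a shift of -0.4 kcal/mol. Taking the 169 counted steps of the class together, the median of the shifts is -0.5 kcal/mol, and -0.6 kcal/mol to -0.3 kcal/mol is the span of eight in ten; this step belongs to those counted and lies within that span. As for a further step of this class, to get the barrier in the SMD model of acetonitrile, take 0.5 kcal/mol off the one in the conductor-like model of acetonitrile; the margin on that is 0.2 kcal/mol, the farthest that the span runs from its median; the margin is on the shift alone, not on how true either model is. Carried out on this step, the rule gives 13.3 kcal/mol less 0.5 kcal/mol, that is 12.8 kcal/mol, beside 12.9 kcal/mol computed in the SMD model of acetonitrile, a distance of 0.1 kcal/mol, inside the margin; with nothing taken off the gap would be 0.4 kcal/mol.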